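`N#C/[CH:4]=[CH:8]\[CH2:1][O:9][CH:6]=[CH2:2]`

A cyano group sits on C4 of the reactant `[CH2:2]=[CH:6][O:9][CH2:1]/[CH:8]=[CH:4]\C#N`, and it is the one substituent on the reacting atoms apart from the chain that joins them. C4 carries one hydrogen besides that group and is doubly bonded to C8, which also carries one hydrogen and is joined to the methylene carbon C1. As drawn, the cyano group and C1 stand on the same side of this double bond. C1 is bonded to the oxygen O9, and O9 is bonded to C6, a carbon with one hydrogen that is doubly bonded to the methylene end C2. The labelled form, `N#C/[CH:4]=[CH:8]\[CH2:1][O:9][CH:6]=[CH2:2]`, has the atoms in a single open chain: C4, C8, C1, O9, C6, C2. No ring is present in the drawn molecule.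

The reaction is `N#C/[CH:4]=[CH:8]\[CH2:1][O:9][CH:6]=[CH2:2]>>N#C[C@H:4]([CH2:2][CH:6]=[O:9])[CH:8]=[CH2:1]`. In this step the new bond C2-C4 forms and O9-C1 breaks. C6-O9 rises to a double bond and C1-C8 rises to a double bond, while C2-C6 drops to a single bond and C8-C4 drops to a single bond. At the transition state the reacting atoms form a ring of six atoms, in a chair shape.

The product `C=C[C@H](C#N)CC=O`, labelled `N#C[C@H:4]([CH2:2][CH:6]=[O:9])[CH:8]=[CH2:1]`, is again an open chain. O9 is now the oxygen of an aldehyde group with C6 as its carbon, and C2 is a methylene group between that carbon and C4. C8 and C1 make up a vinyl group on C4, with C1 as its methylene end. The cyano group stays on C4, which as drawn is a stereocentre bearing four different groups: the cyano group, one hydrogen, C2 and C8.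

51 reactions that we have computed ourselves make up a card of this reaction's class: each, as drawn, a Claisen-type [3,3]-sigmatropic rearrangement of an allyl vinyl or allyl aryl ether, sulfide or amine, each with a path that joins its two ends; all of them are computed here along the path that passes through a chair-shaped saddle point, start from a 6-substituted allyl vinyl ether, and vary in the (Z) group on the end carbon of the allyl part. A barrier counts from the minimum at the reactant end of the path; all energies are electronic, at ωB97M-V/def2-TZVP//B3LYP-D3(BJ)/def2-SVP in the gas phase. The card's median barrier is 32.1 kcal/mol, and eight of ten of its barriers lie between 31.1 kcal/mol and 34.0 kcal/mol. The card's test on itself: each member is left out in turn and given the median of the others; the mean absolute error is 1.0 kcal/mol, and 96% of the estimates lie within two kcal/mol. For this reaction the estimate, the median of the other members, is 32.1 kcal/mol. Its calculated barrier is 33.2 kcal/mol. Among the card's barriers this one lies inside the span that holds eight of ten. The estimate missed by 1.1 kcal/mol, too low; that is about as large as the card's mean error of 1.0 kcal/mol. At the saddle point, C2-C4 measures 2.35 Å to 2.44 Å in eight of ten of the card's reactions, 2.40 Å by the card's estimate and 2.36 Å in the calculation; O9-C1 measures 1.90 Å to 2.01 Å in eight of ten of the card's reactions, 1.96 Å by the card's estimate and 1.95 Å in the calculation. As judged by how far its bonds have changed, the saddle point is central.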